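What happens when two molecules of bromoketene combine in `O=[C:9]=[CH:6]Br.O=[C:4]=[CH:7]Br>>O=[C:9]1[C@@H:6](Br)[C:4](=O)[C@@H:7]1Br`?

As drawn, from left to right, this step is a [2+2] cycloaddition of two ketenes to a cyclobutane-1,3-dione.

Two bonds have to be made, C6-C4 and C9-C7, and no bond has to be broken outright. Two further bonds change in order: C6-C9 drops to a single bond, and C7-C4 drops to a single bond.

Now let us look at the partners. The two reactants are the same molecule, and the labels are there to tell the copies apart. In one copy, C9 is the central ketene carbon, doubly bonded to its oxygen and to C6, and C6 carries a hydrogen and a bromine. In the other copy, C4 holds the central place, doubly bonded to its oxygen and to C7, and C7 carries a hydrogen and a bromine.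

Next, look at which atoms are paired. The new bond C6-C4 joins the bromine-bearing carbon of one copy to the central ketene carbon of the other. The new bond C9-C7 makes the same kind of link in the opposite sense, from the central carbon of the one copy to the bromine-bearing carbon of the other. The two molecules are therefore joined head to tail.

What is new in the product is a four-membered carbon ring, running C9, C6, C4, C7. C9 and C4 are its two carbonyl carbons, facing each other across the ring, and C6 and C7 are its two stereocentres, each bearing a hydrogen and a bromine.

The geometries come from B3LYP-D3(BJ)/def2-SVP; the barriers, electronic energies in the gas phase, count from the separated molecules. -5.5 kcal/mol: by so much this step's barrier moves from B3LYP/def2-SVP, 17.5 kcal/mol, to B3LYP-D3(BJ)/def2-SVP, 12.0 kcal/mol. In its class, 99 steps computed alike, the same change comes to -6.1 kcal/mol in the median and to between -8.0 kcal/mol and -4.8 kcal/mol in eight of ten: this step lies inside that span. In eight of ten or more of these steps the class's median, added to the barrier at B3LYP/def2-SVP, gave the barrier at B3LYP-D3(BJ)/def2-SVP to within 1.9 kcal/mol: on a next step of the class computed alike allow for that much. For this step the sum is 11.4 kcal/mol and the barrier at B3LYP-D3(BJ)/def2-SVP 12.0 kcal/mol: 0.6 kcal/mol apart, within the allowance.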